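Which groups stand on or next to the reacting atoms in `CC(C)(C)[C:5]([N-:7][N+:8]#[C:4]C)=[C:1](C)[CH3:6]>>CC(C)(C)/[C:5](=[N:7]/[N:8]=[CH:4]/C)[C:1](C)=[CH2:6]`? C4, the nitrile carbon, carries a methyl group. C6 is a methyl carbon on C1, and a second methyl group shares C1 with it. A tert-butyl group stands on C5, the neighbour of C1.

The step drawn here, read from left to right, is a [1,6] shift of hydrogen from a methyl group, cis to the dipole on the far carbon of the vinyl group, to the nitrile carbon of an N-vinyl nitrile imine, giving an azine.

This shift is one of two rival steps of this nitrile imine, and this calculation does not show it to beat the other, ring closure to a 4H-pyrazole.

What is each molecule? On the left stands the nitrile imine: C4 is triply bonded to N8, N8 bears the formal positive charge and N7 the formal negative one, and N7 is joined to the vinyl carbon C5, whose double bond runs to C1. On the right stands the azine, which has no formal charges and carries an alkene unit on C5 through C1. The two molecules are isomers.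

What happens at the migrating hydrogen? H6-C6 breaks and H6-C4 forms. C6 keeps two hydrogens and becomes a methylene end, and H6 is the one hydrogen on C4.

Which bonds between the heavier atoms differ as drawn? C6-C1 rises to a double bond and C1-C5 drops to a single bond. C5-N7 rises to a double bond, and N8-C4 passes from a triple to a double bond.

Everything here is at B3LYP-D3(BJ)/def2-SVP in the gas phase, the geometries and harmonic frequencies too; throughout this class one molecule becomes another; both reaction energies are differences between the reactant and the product, each at its lowest located minimum, product side less reactant side; free energies are for ideal gases at 298.15 K, each species at 1 atm; the entropy term of a correction is minus that temperature times the change of entropy, so a loss of entropy gives it a plus sign.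

In electronic energy the reaction energy is -29.0 kcal/mol, in free energy -28.4 kcal/mol: this step's correction comes to +0.6 kcal/mol.

The entropy term alone comes to +0.7 kcal/mol: as many molecules leave as entered, and what changes is mostly vibration; the rest of the correction, -0.1 kcal/mol, is zero-point energy and thermal enthalpy.

Class aside, over 17,607 computed steps in which one molecule becomes another, none larger than 26 non-hydrogen atoms, the middle one of the corrections is +0.1 kcal/mol; four in five stay between -1.6 kcal/mol and +3.1 kcal/mol; a step of an unknown class can go by the rule by the count of molecules: its electronic reaction energy alone, with a margin of 3.0 kcal/mol.

Within the class, over 99 counted steps, the correction has its median at +1.4 kcal/mol; +0.6 kcal/mol to +2.5 kcal/mol holds four of five; the step told here stands at the lower end of that range.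

The reaction energy in free energy of a further step of this class is estimated as its electronic reaction energy plus 1.4 kcal/mol, the margin being 1.1 kcal/mol, that range's farthest reach from its median, which covers at least four in five of the counted steps; the two margins come from how far the corrections scatter; the error of the level itself is in neither; this class's margin exceeds half of its median correction (1.1 kcal/mol against 1.4 kcal/mol): four in five counted steps are corrected the same way, by anything from +0.6 kcal/mol to +2.5 kcal/mol, so the class's rule gives the sign rather than the amount.

Here the rule by the count of molecules leaves -29.0 kcal/mol as it stands, and the calculation gives -28.4 kcal/mol: a gap of 0.6 kcal/mol, inside that rule's margin of 3.0 kcal/mol.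

By the class's rule the estimate is -29.0 kcal/mol plus 1.4 kcal/mol, or -27.6 kcal/mol: a gap of 0.8 kcal/mol to the computed -28.4 kcal/mol, inside that rule's margin of 1.1 kcal/mol; here the rule by the count of molecules comes nearer.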